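Start with what sits on and next to the reacting atoms in `[CH:7]#[N+:8][CH2-:5].CC(C)OC[C:9]#[CH:2]>>CC(C)OC[C:9]1=[CH:2][CH2:5][N:8]=[CH:7]1`. As drawn, from left to right, this step is a 1,3-dipolar cycloaddition of a nitrile ylide to an alkyne. What is the ylide? It is a chain of three heavy atoms: C7 carries one hydrogen and a triple bond to N8, N8 bears the formal positive charge, and C5 is a methylene end with the formal negative charge. And the alkyne? It is terminal: C2 carries one hydrogen, while C9 carries a methylene group whose oxygen leads on to an isopropyl group. Which bonds must form? C7-C9 forms at one end of the ylide, and C5-C2 forms at the other. What becomes of the triple bonds? C9-C2, a triple bond in the alkyne, is a double bond in the product, and you find the carbon-nitrogen triple bond as a double bond there too. The product is a ring of five atoms, C7, C9, C2, C5 and N8, and it carries no formal charges. Barriers are told in electronic energy, at B3LYP-D3(BJ)/def2-SVP; a barrier is counted from the separated molecules; no structure was relaxed in a solvent model: each such model acts on the gas-phase geometries as they are. For this step a barrier of 4.7 kcal/mol in the gas phase stands beside one of 6.6 kcal/mol in a conductor-like polarizable continuum model of acetonitrile, and the shift is +1.9 kcal/mol. Across the 305 steps counted in this class, a median shift of +1.8 kcal/mol is found, and a span of +1.1 kcal/mol to +2.6 kcal/mol for eight of ten; this step belongs to those counted and lies within that span. When a further step of the class is taken up, the barrier in the conductor-like model of acetonitrile is estimated as the one in the gas phase plus 1.8 kcal/mol, in most cases within 0.8 kcal/mol (so far does the span reach from its median); the margin takes up the spread of the shift: how near a continuum model comes to a real solvent is another matter. Carried out on this step, the rule gives 4.7 kcal/mol plus 1.8 kcal/mol, that is 6.5 kcal/mol, while the conductor-like model of acetonitrile gives 6.6 kcal/mol, so that 0.1 kcal/mol lies between the two, inside the margin; without the 1.8 kcal/mol of the rule the gap is 1.9 kcal/mol.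

How often such an estimate holds was counted on some computed cases of the class; for further cases it may hold less often.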